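`COc1ccccc1[C:5]#[C:8][CH2:3][O:9][S@:6](C)=O`

C5-S6 and C3-O9 are the two bonds at stake in `COc1ccccc1[C:5]#[C:8][CH2:3][O:9][S@:6](C)=O>>COc1ccccc1[C:5](=[C:8]=[CH2:3])[S@@:6](C)(=O)=[O:9]`.

As drawn, from left to right, this step is a [2,3] rearrangement of a propargyl sulfinate to an allenyl sulfone.

What is the molecule on the left? It is the propargyl sulfinate, whose triple bond C5-C8 links a phenyl ring, bonded at C5, to the methylene carbon C3. The ring carries a methoxy group on the carbon next to the one bonded to C5. C3 is bonded to O9, and O9 to the sulfur atom S6, which also carries a methyl group and a doubly bonded oxygen.

What is the molecule on the right? It is the allenyl sulfone, in which C8 is doubly bonded to both C5 and C3. C3 is a methylene end here. C5 carries the phenyl ring and S6, and S6 carries the methyl group and two doubly bonded oxygens, one of them O9.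

Which bonds differ between the two sides? C5-S6 is new on the product side, and C3-O9 is gone. C8-C3 rises to a double bond, and O9-S6 rises to a double bond. C5-C8 is triple on the left and double on the right.

How are the reacting atoms linked in the reactant? The chain S6, O9, C3, C8, C5 holds five atoms, and the new bond joins its two ends.

What do S6 and O9 in that chain look like on both sides? S6 has three neighbours on the left and four on the right. O9 has two neighbours on the left and one on the right.

Both levels are run on one set of geometries, from B3LYP-D3(BJ)/def2-SVP; reaction energies are differences between the reactant and the product, each at its lowest located minimum; all energies are electronic energies in the gas phase.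

This step's reaction energy is -7.0 kcal/mol at M06-2X/def2-TZVP and -11.0 kcal/mol at ωB97M-V/def2-TZVP: a shift of -4.0 kcal/mol.

Among the 78 steps counted for this class, the same change of level shifts the reaction energy by -3.1 kcal/mol in the median, by -3.6 kcal/mol to -2.5 kcal/mol in eight of ten; this step, one of those counted, lies under that span.

With a further step of this class in hand, the class's rule gives its reaction energy at ωB97M-V/def2-TZVP as the one at M06-2X/def2-TZVP less 3.1 kcal/mol, with a margin of 0.6 kcal/mol (how far the span above reaches from its median); that margin is on the change of level alone.

This step by the rule: -7.0 kcal/mol less 3.1 kcal/mol comes to -10.1 kcal/mol; at ωB97M-V/def2-TZVP the calculation gives -11.0 kcal/mol, a gap of 0.9 kcal/mol, outside the margin.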